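In the step `C[C@@:2]12C[C@@H](C(N)=O)[C@@H:5]([CH:9]=[N:3]1)[N:8]=[N:6]2>>C[C:2]1=[N:3][CH:9]=[CH:5][C@H](C(N)=O)C1.[N:8]#[N:6]`, the reactant is a bicycle with C2 and C5 as its bridgehead carbons. C2 carries a methyl group and a ring methylene, while C5 carries one hydrogen and stands next to the ring carbon that bears the primary amide group. Three two-atom bridges join C2 and C5: the imine unit of N3 and C9, the azo unit of N6 and N8, and the saturated pair made of the methylene and the amide-bearing carbon. On the right of the arrow stand a six-membered ring and dinitrogen. Two bonds break, C2-N6 and N8-C5. In the new ring, C2-N3 rises to a double bond, C5-C9 rises to a double bond, and C9-N3 drops to a single bond, while N6-N8 ends as the triple bond of dinitrogen.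

The step drawn here, read from left to right, is a retro-Diels-Alder loss of dinitrogen from the bicyclic adduct of an azine and an alkene.

The saddle point and the minima on both sides were optimised at B3LYP-D3(BJ)/def2-SVP, and every other level in this discussion is a single point on those geometries. What stays open is numerical. How high is the barrier at each level, what is the reaction energy at each, and how far does each barrier lie from the one at the geometry's own level?

Energies are given in electronic energy at B3LYP-D3(BJ)/def2-SVP in the gas phase, unless something else is named, and a barrier is counted from the reactant at its lowest located minimum. For the optimised structures themselves, the calculation finds a barrier in electronic energy above the reactant at its lowest located minimum at B3LYP-D3(BJ)/def2-SVP in the gas phase that comes to 7.0 kcal/mol. The first single point yields a barrier in electronic energy above the reactant at its lowest located minimum at M06-2X/def2-TZVP//B3LYP-D3(BJ)/def2-SVP in the gas phase that comes to 9.8 kcal/mol. The second yields a barrier in electronic energy above the reactant at its lowest located minimum at PBE0-D3(BJ)/def2-TZVP//B3LYP-D3(BJ)/def2-SVP in the gas phase that comes to 9.7 kcal/mol. The remaining two levels share one stem in their names, and the first of this pair brings a barrier in electronic energy above the reactant at its lowest located minimum at ωB97M-V/def2-TZVP//B3LYP-D3(BJ)/def2-SVP in the gas phase that comes to 11.0 kcal/mol. Its partner brings a barrier in electronic energy above the reactant at its lowest located minimum at ωB97X-D/def2-TZVP//B3LYP-D3(BJ)/def2-SVP in the gas phase that comes to 10.8 kcal/mol.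

Now the reaction energies. The sequence opens with a reaction energy of -33.5 kcal/mol in electronic energy between the separate, relaxed molecules of the two sides at B3LYP-D3(BJ)/def2-SVP in the gas phase. Next stands a reaction energy of -38.3 kcal/mol in electronic energy between the separate, relaxed molecules of the two sides at M06-2X/def2-TZVP//B3LYP-D3(BJ)/def2-SVP in the gas phase. Then comes a reaction energy of -30.1 kcal/mol in electronic energy between the separate, relaxed molecules of the two sides at PBE0-D3(BJ)/def2-TZVP//B3LYP-D3(BJ)/def2-SVP in the gas phase. The closing pair consists of a reaction energy of -36.2 kcal/mol in electronic energy between the separate, relaxed molecules of the two sides at ωB97M-V/def2-TZVP//B3LYP-D3(BJ)/def2-SVP in the gas phase and a reaction energy of -37.4 kcal/mol in electronic energy between the separate, relaxed molecules of the two sides at ωB97X-D/def2-TZVP//B3LYP-D3(BJ)/def2-SVP in the gas phase.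

The shifts of the barrier against the geometry's own level take the same sequence. Going from B3LYP-D3(BJ)/def2-SVP to M06-2X/def2-TZVP//B3LYP-D3(BJ)/def2-SVP, in electronic energy in the gas phase, raises the barrier, counted from the reactant at its lowest located minimum, by 2.8 kcal/mol. In the next case, going from B3LYP-D3(BJ)/def2-SVP to PBE0-D3(BJ)/def2-TZVP//B3LYP-D3(BJ)/def2-SVP, in electronic energy in the gas phase, raises the barrier, counted from the reactant at its lowest located minimum, by 2.7 kcal/mol. Third in the sequence, going from B3LYP-D3(BJ)/def2-SVP to ωB97M-V/def2-TZVP//B3LYP-D3(BJ)/def2-SVP, in electronic energy in the gas phase, raises the barrier, counted from the reactant at its lowest located minimum, by 4.0 kcal/mol. In the final case, going from B3LYP-D3(BJ)/def2-SVP to ωB97X-D/def2-TZVP//B3LYP-D3(BJ)/def2-SVP, in electronic energy in the gas phase, raises the barrier, counted from the reactant at its lowest located minimum, by 3.8 kcal/mol.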